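Start with the groups on the reacting atoms, as drawn in `[H]/N=[C:9](\[NH-:5])[N@H+:2](C)[C:7](=C)C>>[H]/N=[C:9](\[NH:5][C:7](=C)C)[NH:2]C`. Its class: steps of two public data sets, computed anew, in which bonds between the same elements form, break and change their order in the same pattern. Note to self: keep track of the three nitrogens. The reactant is built around C9, a carbon with three nitrogens on it. One is an imine nitrogen that bears one hydrogen and is double-bonded to C9; the other two are N5 and N2. N5 bears one hydrogen and carries the formal negative charge. N2 is the cationic centre: it has four bonds, to one hydrogen, a methyl group, C9 and C7, and it carries the formal positive charge. C7 is the inner carbon of an isopropenyl group: it bears a methyl group and is double-bonded to a terminal methylene carbon, and its remaining bond goes to N2. So the reactant is neutral overall, with opposite formal charges on two nitrogens that share C9 as their neighbour.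

The step hands the isopropenyl group from one nitrogen to the other. The N2-C7 bond breaks and the N5-C7 bond forms. C7 keeps its methyl group and its double bond to the methylene carbon. N5-C9 and N2-C9 are drawn as single bonds on both sides of the arrow. At the saddle point the reacting atoms form a ring of four atoms: N2, C9, N5 and C7.

New in the product, a neutral guanidine: N5 now bears the isopropenyl group beside its hydrogen, N2 bears a methyl group and one hydrogen, and neither nitrogen carries a formal charge.

Gas phase, electronic energies, barriers from the minimum at the reactant end of the path; the geometries come from B3LYP-D3(BJ)/def2-SVP. Between M06-2X/def2-TZVP and ωB97M-V/def2-TZVP this step's barrier moves by -1.7 kcal/mol: from 35.4 kcal/mol to 33.7 kcal/mol. Of its class 59 steps are computed alike: for them that move has a median of -0.1 kcal/mol, and eight of ten lie between -1.8 kcal/mol and +0.6 kcal/mol: this step lies inside that span. A small median move, -0.1 kcal/mol: what counts on a next step of this class computed alike is the allowance, 1.7 kcal/mol around the barrier at M06-2X/def2-TZVP with the median added: it held in eight of ten or more of these steps. This step's own sum, 35.3 kcal/mol, misses its barrier at ωB97M-V/def2-TZVP by 1.6 kcal/mol: within the allowance; with nothing added the two barriers lie 1.7 kcal/mol apart; this step is one of the 59 steps counted.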